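You asked: when `COC[N:1]=[N+:8]=[N-:9]` meets `C[C:5]#[C:6]Br`, which azide nitrogen bonds to the carbon carrying the bromine, and how high is the barrier for each orientation?

Let us begin with the drawings and take them slowly. The azide is a chain of three nitrogens. N1 carries the methoxymethyl group, N8 stands in the middle, and N9 at the end carries no substituent. The alkyne has two carbons to offer: C5 bears the methyl group and C6 bears the bromine. Either alkyne carbon can meet either end of the azide, and this gives two orientations.

In the first, `COC[N:1]=[N+:8]=[N-:9].C[C:5]#[C:6]Br>>COC[n:1]1[n:8][n:9][c:6](Br)[c:5]1C`, the new bonds are N1-C5 and N9-C6. The product `COC[n:1]1[n:8][n:9][c:6](Br)[c:5]1C` has the methyl-bearing carbon beside the methoxymethyl-bearing nitrogen, and the bromine-bearing carbon beside N9. In the second, `COC[N:1]=[N+:8]=[N-:9].C[C:5]#[C:6]Br>>COC[n:1]1[n:8][n:9][c:5](C)[c:6]1Br`, the new bonds are N1-C6 and N9-C5. Its product `COC[n:1]1[n:8][n:9][c:5](C)[c:6]1Br` has the bromine-bearing carbon beside the methoxymethyl-bearing nitrogen. Each drawn product is a five-membered ring: N1, N8 and N9 stand in a row, and C5 and C6 complete it.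

A blind forecast from the structures alone would run like this. The forecaster expected that neither substituent would polarize the alkyne strongly. The forecaster reasoned that bromine was the larger substituent and would press against the methoxymethyl arm if C6 bonded to N1. The forecaster mistook N9 for the nucleophilic end and N1 for the electrophilic one, when in an azide it is the other way round, and on that premise reasoned that the bromine would make C6 the readier partner for N9, and that C5 would suit N1. The forecaster expected that the path forming N1-C5 and N9-C6 would have the lower barrier, with the two barriers lying close.

Energies are given in electronic energy at ωB97M-V/def2-TZVP//B3LYP-D3(BJ)/def2-SVP in the gas phase, unless something else is named, and a barrier is counted from the separated molecules. Concerning the ordering of the two barriers, the blind forecast that the bromo-bearing carbon at terminal nitrogen path would have the lower barrier does not hold: the barrier in electronic energy above the separated molecules at ωB97M-V/def2-TZVP//B3LYP-D3(BJ)/def2-SVP in the gas phase on the bromo-bearing carbon at substituted nitrogen path, 19.9 kcal/mol, is lower than that on the bromo-bearing carbon at terminal nitrogen path, 21.5 kcal/mol. The blind forecast of 1.5 kcal/mol for the gap by which the bromo-bearing carbon at terminal nitrogen path would lie below the other, both barriers taken in electronic energy above the separated molecules at ωB97M-V/def2-TZVP//B3LYP-D3(BJ)/def2-SVP in the gas phase, came out 3.1 kcal/mol too large.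

Put as one comparison, the barrier in electronic energy above the separated molecules at ωB97M-V/def2-TZVP//B3LYP-D3(BJ)/def2-SVP in the gas phase of the bromo-bearing carbon at terminal nitrogen path lies 1.6 kcal/mol above that of the bromo-bearing carbon at substituted nitrogen path. The bromo-bearing carbon at substituted nitrogen path is favoured over the bromo-bearing carbon at terminal nitrogen path, of the paths computed.

Now let us follow each path to its transition state and see how far the new bonds have come. By bond order is meant the Wiberg bond order in the IAO basis, by charge the IAO charge, at B3LYP-D3(BJ)/def2-SVP. N1-C5 has made 20% of its change in bond order at the transition state of the bromo-bearing carbon at terminal nitrogen path, and N9-C6 has made 20% of its change in bond order. At the transition state of the bromo-bearing carbon at terminal nitrogen path, N9-C6 and N1-C5 are about equally far along. The other orientation has its own pair of new bonds: N1-C6 has made 22% of its change in bond order at the transition state of the bromo-bearing carbon at substituted nitrogen path, and N9-C5 has made 20% of its change in bond order. At the transition state of the bromo-bearing carbon at substituted nitrogen path, N1-C6 and N9-C5 are about equally far along. Across the two orientations, the transition state is early in both paths.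

Next, look at the atoms themselves. On the alkyne side, the calculation has C6 with a charge of -0.22 e at the transition state of the bromo-bearing carbon at terminal nitrogen path and C5 with a charge of 0.00 e. The same two carbons appear in the rival structure as C6 with a charge of -0.19 e at the transition state of the bromo-bearing carbon at substituted nitrogen path and C5 with a charge of -0.05 e. On the azide side, the two paths are about the same in the charge on N1 and the charge on N9, all at the transition state.

Beyond the transition states lie the two products. For these, the reaction energy in electronic energy between the separate, relaxed molecules of the two sides at ωB97M-V/def2-TZVP//B3LYP-D3(BJ)/def2-SVP in the gas phase on the bromo-bearing carbon at terminal nitrogen path, -78.2 kcal/mol, is lower than that on the bromo-bearing carbon at substituted nitrogen path, -76.1 kcal/mol.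

Last, the same pair of barriers also comes from the method used for the geometries: the barrier in electronic energy above the separated molecules at B3LYP-D3(BJ)/def2-SVP in the gas phase on the bromo-bearing carbon at terminal nitrogen path, 15.8 kcal/mol, is higher than that on the bromo-bearing carbon at substituted nitrogen path, 14.3 kcal/mol.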